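`Fc1ccc([C:9]#[N+:4][CH2-:7])cc1.FC[C:1]#[CH:6]`

Study notes, for later. Structures first: C9 carries a para-fluorophenyl ring, C7 is a methylene end with a formal negative charge, and N4 sits between them with a formal positive charge. On the alkyne, C1 bears a fluoromethyl group and C6 is the terminal carbon with its one hydrogen. As drawn: `Fc1ccc([C:9]#[N+:4][CH2-:7])cc1.FC[C:1]#[CH:6]>>FC[C:1]1=[CH:6][C:9](c2ccc(F)cc2)=[N:4][CH2:7]1`.

As drawn, from left to right, this step is a 1,3-dipolar cycloaddition of a nitrile ylide to an alkyne.

C9-C6 forms and C7-C1 forms. The product holds a five-membered ring.

The forecaster reasoned that the ylide should be among the most reactive dipoles. It reasoned that the C7 end would lie high in energy and that the linear dipole would bend easily. The forecaster thought the aryl ring on C9 would stabilize the reactant and add to the barrier. The forecaster judged the unactivated alkyne to be a poor partner. It concluded that the reactivity of the ylide should still keep the barrier down. The forecaster expected the reaction energy to come from trading two pi bonds for two new sigma bonds, and it reasoned that losing the charge separation of the ylide would add to the release.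

The setting, unless another is named: electronic energy, ωB97M-V/def2-TZVP//B3LYP-D3(BJ)/def2-SVP, the gas phase, with a barrier measured from the separated molecules.

The calculation finds a 5.9 kcal/mol barrier in electronic energy above the separated molecules at ωB97M-V/def2-TZVP//B3LYP-D3(BJ)/def2-SVP in the gas phase. The blind forecast of 9.0 kcal/mol for the barrier in electronic energy above the separated molecules at ωB97M-V/def2-TZVP//B3LYP-D3(BJ)/def2-SVP in the gas phase came out 3.1 kcal/mol too high.

Now the kind of energy. Zero-point energy is the vibrational energy that a molecule keeps even at absolute zero. That term brings a 6.6 kcal/mol barrier in electronic energy with zero-point energy above the separated molecules at ωB97M-V/def2-TZVP//B3LYP-D3(BJ)/def2-SVP in the gas phase.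

Enthalpy comes next, with a 6.4 kcal/mol barrier in enthalpy above the separated molecules at ωB97M-V/def2-TZVP//B3LYP-D3(BJ)/def2-SVP in the gas phase.

Harmonic free energy gives a 17.8 kcal/mol barrier in free energy (harmonic, 1 atm) above the separated molecules at ωB97M-V/def2-TZVP//B3LYP-D3(BJ)/def2-SVP in the gas phase. The Grimme treatment of low modes brings a 19.0 kcal/mol barrier in free energy (low modes after Grimme, 1 atm) above the separated molecules at ωB97M-V/def2-TZVP//B3LYP-D3(BJ)/def2-SVP in the gas phase.

Then the standard state. The harmonic treatment there has a 15.9 kcal/mol barrier in free energy (harmonic, 1 M) above the separated molecules at ωB97M-V/def2-TZVP//B3LYP-D3(BJ)/def2-SVP in the gas phase. The Grimme treatment there has a 17.1 kcal/mol barrier in free energy (low modes after Grimme, 1 M) above the separated molecules at ωB97M-V/def2-TZVP//B3LYP-D3(BJ)/def2-SVP in the gas phase.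

Now the level of theory. Keeping the structures of the saddle point and of the minima on both sides as B3LYP-D3(BJ)/def2-SVP gave them, the barrier in electronic energy above the separated molecules in the gas phase is 2.9 kcal/mol at B3LYP-D3(BJ)/def2-SVP, 5.5 kcal/mol at M06-2X/6-311+G(d,p), 4.0 kcal/mol at M06-2X/6-31G(d) and 5.9 kcal/mol at ωB97M-V/def2-TZVP.

Continuum solvent comes last. At B3LYP-D3(BJ)/def2-SVP, in electronic energy, the SMD (solvation model based on density) continuum model of acetonitrile in place of the gas phase moves the barrier, counted from the separated molecules, by 0.5 kcal/mol: the two values count as about the same. Then the other solvent. At B3LYP-D3(BJ)/def2-SVP, in electronic energy, the SMD (solvation model based on density) continuum model of toluene in place of the gas phase moves the barrier, counted from the separated molecules, by 0.6 kcal/mol: the two values count as about the same.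

Last, where the step leads. The path ends on a reaction energy of -96.3 kcal/mol in electronic energy between the minima at the two ends of the path at ωB97M-V/def2-TZVP//B3LYP-D3(BJ)/def2-SVP in the gas phase. The blind forecast of -68.0 kcal/mol for the reaction energy in electronic energy between the separate, relaxed molecules of the two sides at ωB97M-V/def2-TZVP//B3LYP-D3(BJ)/def2-SVP in the gas phase came out 30.5 kcal/mol too high.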